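What was the forecaster's first thought on seeing the structures? Take the drawing as it stood, with nothing else in hand: `CC[C@@H]1[C@@H]([N+](=O)[O-])[C@@H:9]2[N:5]=[N:1][C@@:2]1(C)[N:6]=[N:7]2>>CC[C@@H]1[C@@H]([N+](=O)[O-])[CH:9]=[N:5][N:1]=[C:2]1C.[N:7]#[N:6]`. The step drawn here, read from left to right, is a retro-Diels-Alder loss of dinitrogen from the bicyclic adduct of an azine and an alkene. Now read the labels with me. On the left you have a bicyclic structure with a bridge of two nitrogens, N6 and N7, doubly bonded to each other and joined to C2 and C9. A second pair, N1 and N5, spans the same two carbons. C2 carries a methyl group and C9 carries a hydrogen. The nitro group stands on the carbon next to C9, and the ethyl group on the carbon next to C2. Which bonds must go? C2-N6 and N7-C9 break, and N6-N7 rises to a triple bond as dinitrogen leaves. In the six-membered ring left behind, C2-N1 and C9-N5 rise to double bonds and N5-N1 drops to a single bond.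

What did the forecaster make of that? The forecaster reasoned that the driving force would be very large, since an exceptionally stable triply bonded molecule would leave and the remaining ring would gain conjugation. The forecaster concluded that so large a driving force should give an early transition state. It thought that the two breaking bonds would stretch only modestly before the change became self-propelled. And would the two bonds match? The forecaster assumed that C2 would hold N6 more weakly as a quaternary carbon bearing a methyl group, so C2-N6 should be the longer bond. It reasoned that the nitro group on the neighbouring carbon would make the new carbon-nitrogen double bond at C9 less willing to form, so N7-C9 should stay slightly shorter. How high should the climb be? The forecaster argued that the departing pair of nitrogens would gain a great deal in becoming a triple bond, so the climb should be an easy one.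

Now to the calculation, and to the bond at C2. For this bond you find a C2-N6 distance of 1.49 Å at the reactant end of the path, then a C2-N6 distance of 1.81 Å at the transition state. The forecast of 2.02 Å for C2-N6 came out 0.21 Å too long. Next comes the other breaking bond. In the optimised structures it has an N7-C9 distance of 1.48 Å at the reactant end of the path, then an N7-C9 distance of 1.80 Å at the transition state. The forecast of 1.94 Å for N7-C9 came out 0.14 Å too long, which counts as a hit. How do the two distances compare? C2-N6 at the transition state, 1.81 Å, and N7-C9, 1.80 Å, are about the same.

Distances are one gauge of the change, and bond orders are another. By bond order is meant the Wiberg bond order in the IAO basis, by charge the IAO charge, at B3LYP-D3(BJ)/def2-SVP. What do the two breaking bonds look like on that gauge? The bond order of C2-N6 at the transition state, 0.56, and that of N7-C9, 0.58, are about the same. And the bonds that grow in order? The ring carries a C2-N1 bond order of 1.25 at the transition state and a C9-N5 bond order of 1.27. Across the nitrogens you find an N6-N7 bond order of 2.34 and an N5-N1 bond order of 1.55. What does the path do overall? The path runs in one stage, and along the path C2-N6 and N7-C9 change together. How far have the breaking bonds come? C2-N6 stands at 41% of its change in bond order at the transition state, and N7-C9 stands at 40% of its change in bond order. On average the two breaking bonds stand at 41% of their change in bond order. The blind forecast that the transition state would be early does not hold: the saddle point is central.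

That leaves the energy. Unless something else is named, an energy here is an electronic energy at ωB97M-V/def2-TZVP on geometries from B3LYP-D3(BJ)/def2-SVP in the gas phase, and a barrier is counted from the minimum at the reactant end of the path. The step as a whole comes to a -38.2 kcal/mol reaction energy in electronic energy between the minima at the two ends of the path at ωB97M-V/def2-TZVP//B3LYP-D3(BJ)/def2-SVP in the gas phase. And the climb? The calculation gives an 11.5 kcal/mol barrier in electronic energy above the minimum at the reactant end of the path at ωB97M-V/def2-TZVP//B3LYP-D3(BJ)/def2-SVP in the gas phase. The blind forecast of 18.0 kcal/mol for the barrier in electronic energy above the minimum at the reactant end of the path at ωB97M-V/def2-TZVP//B3LYP-D3(BJ)/def2-SVP in the gas phase came out 6.5 kcal/mol too high.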